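What sits on the reacting atoms, as drawn in `C[C:3]1=[C:5](c2ccc(F)cc2)[CH2:9][S:4](=O)(=O)[CH2:7]1>>C[C:3]([C:5](c1ccc(F)cc1)=[CH2:9])=[CH2:7].O=[S:4]=O`: a methyl group on C3, a fluorophenyl group on C5 with the fluorine para to the attachment point, two oxygens on S4, and only hydrogens on C7 and C9, each of which is a methylene.

The step drawn here, read from left to right, is a cheletropic loss of sulfur dioxide from a 3-sulfolene to a diene.

Now the reactant by itself, `C[C:3]1=[C:5](c2ccc(F)cc2)[CH2:9][S:4](=O)(=O)[CH2:7]1`. Its ring has five atoms: C3, C5, C9, S4 and C7, in that order round the ring. The one carbon-carbon double bond of the ring joins C3 and C5, so both substituted ring carbons are the alkene carbons, and the two methylenes flank S4. The two sides of the ring differ: C9 is attached to the carbon with the fluorophenyl group, C7 to the carbon with the methyl group. S4 has four neighbours here: two oxygens, C7 and C9.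

Now the bonds to follow. Two bonds break, C9-S4 and C7-S4, in the same step, and S4 leaves with both its oxygens as sulfur dioxide, `O=[S:4]=O`. S4 then has two neighbours, both oxygen. No new pair of atoms gets bonded anywhere: every carbon-carbon link of the product is already present in the ring. What changes on the carbon skeleton is bond order. C9-C5 rises to a double bond, C3-C7 rises to a double bond, and C5-C3 drops to a single bond.

The product `[CH2:7]=[C:3](C)[C:5](=[CH2:9])c1ccc(F)cc1` is the open-chain diene. C7 and C9 are now its two methylene ends, C3 still carries the methyl group, C5 still carries the fluorophenyl group, and the single bond C5-C3 joins the two double bonds. Note for later: five atoms take part in the changes, namely C3, C5, C7, C9 and S4. The methyl group and the fluorophenyl group are drawn the same on both sides, and so are the two oxygens on S4.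

A bond's progress is the share made of its change in Wiberg bond order from end to end of the path; the energies, electronic, in the gas phase, at B3LYP-D3(BJ)/def2-SVP, count from the minimum at the reactant end of the path. This step's barrier is 20.5 kcal/mol and its reaction energy +0.9 kcal/mol. The saddle point in numbers: C9-S4 2.16 Å (bond order 0.44) and C7-S4 2.44 Å (bond order 0.29). 54%: so far, on the mean, the two breaking bonds have come at the saddle point; over 408 steps of the class, computed alike, the median is 54%, and the middle eight tenths run from 50% to 58%: this step lies inside that span. Up to a reaction energy of +1.1 kcal/mol, their median, these steps make up the half with the lower reaction energies, with saddle points at a median of 54%; the other half at 55%: within a point of each other: in this class the two halves do not part; this step is of the half with the lower reaction energies. Its class beside two others computed alike, in the order of their median reaction energies; each gives that median and the median of how far the bonds have come at the saddle points: 166 steps of the kind a 1,3-dipolar cycloaddition of a nitrile ylide to an alkene: -61.9 kcal/mol, 23%; 53 steps of the kind a [2+2] cycloaddition of a ketene with an alkene to a cyclobutanone: -28.4 kcal/mol, 41%; this step's own class, 408 steps: +1.1 kcal/mol, 54%. A next step of this step's class has 4 points to allow for around the class's median: eight of ten or more of its steps keep within that. On the same geometries the more reliable ωB97M-V/def2-TZVP gives this step a barrier of 35.2 kcal/mol and a reaction energy of +15.0 kcal/mol. At ωB97M-V/def2-TZVP the median reaction energy for this step's class would be about +14 kcal/mol in place of +1.1 kcal/mol. At ωB97M-V/def2-TZVP the median reaction energy for the 1,3-dipolar cycloaddition of a nitrile ylide to an alkene would be about -70 kcal/mol in place of -61.9 kcal/mol.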